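Student: What changes between the two sides of this step, atom by atom?

Tutor: Start with the groups at the reacting atoms in `COC(OC)/[N:5]=[CH:3]/[CH:7]=[C:9](/C)[CH3:8]>>COC(OC)[NH:5]/[CH:3]=[CH:7]\[C:9](C)=[CH2:8]`: N5 carries a carbon with two methoxy groups on it, and C9 carries a methyl group of its own beside the methyl carbon C8.

The step drawn here, read from left to right, is a [1,5] sigmatropic shift of hydrogen from a methyl group, cis to the imine carbon and facing the lone pair of nitrogen, to the nitrogen of a 1-azadiene, giving a dienamine.

On the left stands the azadiene, an imine in which N5 bears no hydrogen and C8 bears H8 and two further hydrogens. The carbon with the two methoxy groups and C7 are drawn trans across the double bond between C3 and N5. On the right stands the dienamine, in which N5 is a nitrogen with one hydrogen and C8 is a methylene end with two hydrogens. Between the two sides one bond is new, N5-H8, and one is gone, C8-H8. The remaining changes lie in the chain of heavy atoms. C3-N5 drops to a single bond, and C7-C3 rises to a double bond. C9-C7 drops to a single bond, and C8-C9 rises to a double bond. The new double bond between C3 and C7 is drawn cis, with N5 and C9 on the same side of it.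

The class is one in which one molecule becomes another; everything here is at B3LYP-D3(BJ)/def2-SVP in the gas phase, the geometries and harmonic frequencies too; each reaction energy is the difference between the reactant and the product, each at its lowest located minimum: what the product side has, less what the reactant side has; free energies are for ideal gases at 298.15 K, each species at 1 atm. The electronic reaction energy of this step, 1.7 kcal/mol, becomes 2.5 kcal/mol in free energy: the correction amounts to +0.8 kcal/mol. The number of molecules stays the same, so translation and nearly all rotation carry over: the entropy term alone comes to +0.2 kcal/mol; the rest of the correction, +0.6 kcal/mol, is zero-point energy and thermal enthalpy. Class aside, over 14,077 computed steps in which one molecule becomes another, none larger than 26 non-hydrogen atoms, around a median of 0.0 kcal/mol, four in five of the corrections lie from -1.7 kcal/mol to +2.8 kcal/mol; for a step whose class is not counted, that gives: the electronic reaction energy as it stands, margin 2.8 kcal/mol. In this one class 71 steps are counted: median correction +1.2 kcal/mol, four fifths of them between +0.7 kcal/mol and +2.0 kcal/mol; this step lies inside that range. For a further step of the class: add 1.2 kcal/mol to its electronic reaction energy to obtain the one in free energy; margin 0.8 kcal/mol, as far as that range reaches from the median; the two margins come from how far the corrections scatter; the error of the level itself is in neither. On this step the coarser rule adds nothing: 1.7 kcal/mol against 2.5 kcal/mol computed, 0.8 kcal/mol apart, inside the coarser rule's margin of 2.8 kcal/mol. With the class's median instead, 1.7 kcal/mol plus 1.2 kcal/mol makes 2.9 kcal/mol, 0.4 kcal/mol away from the computed 2.5 kcal/mol, inside the class's margin of 0.8 kcal/mol; on this step the class's rule is the closer of the two.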